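Bonds to make and break, by atom label, in this step: `C[C:6](C/[C:9](O)=[C:2](\C)N)=[O:7]>>C[C:6]12C[C:9]1(O)[C:2](C)(N)[O:7]2`. Sorted by what happens to the bonds, this step stands with steps that start from one molecule, from a public data set, recomputed alike, in which likewise a carbon-carbon bond forms, a carbon-oxygen bond forms, a carbon-carbon double bond becomes a single bond and a carbon-oxygen double bond becomes a single bond. For the class it counts which bonds change and which of them share an atom, nothing else in the molecule; no member has more than 9 non-hydrogen atoms.

C9-C6 forms and C2-O7 forms, both between atoms that are unbonded in the reactant. C9-C2 drops to a single bond, and C6-O7 drops to a single bond. No bond on the list breaks outright. The reactant is one open chain with no ring. C6 is a ketone carbon: it carries a methyl group and is double-bonded to O7. A single methylene carbon links C6 to C9. C9 carries a hydroxyl group and is double-bonded to C2, and C2 carries a methyl group and an amino group. The methylene carbon stands between C6 and C9, so the new C9-C6 bond closes a three-membered carbon ring. The new C2-O7 bond closes a four-membered ring of C6, O7, C2 and C9, which shares C9-C6 with the three-membered ring. In the product, C9 is a ring-fusion carbon with the hydroxyl group and C6 is a ring-fusion carbon with the methyl group. C2 carries the amino and methyl groups, and O7 is a ring oxygen bonded to C6 and C2.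

Barriers from the minimum at the reactant end of the path, in electronic energy, in the gas phase, on geometries optimised at B3LYP-D3(BJ)/def2-SVP. From B3LYP-D3(BJ)/def2-SVP to ωB97M-V/def2-TZVP this step's barrier goes from 63.3 kcal/mol to 59.7 kcal/mol: by -3.6 kcal/mol. Among the 118 steps of its class computed alike the median move is -2.7 kcal/mol; between -4.7 kcal/mol and -1.2 kcal/mol lie eight of ten: this step lies inside that span. To estimate the barrier at ωB97M-V/def2-TZVP of a next step computed alike, take its barrier at B3LYP-D3(BJ)/def2-SVP, add the median of the class and keep 2.0 kcal/mol as allowance; eight of ten or more of the counted steps lay inside. For this step the sum of 63.3 kcal/mol and the median is 60.6 kcal/mol; the barrier at ωB97M-V/def2-TZVP is 59.7 kcal/mol, 0.9 kcal/mol away, within the allowance; without the median the distance is 3.6 kcal/mol. The 118 steps counted include this step.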